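`CCC(=O)C(C)(C)[c:8]1[n:9][s:2][c:6](=O)[o:4]1>>CCC(=O)C(C)(C)[C:8]#[N+:9][S-:2].O=[C:6]=[O:4]`

`COC(OC)C(C)(C)[c:8]1[n:9][s:2][c:6](=O)[o:4]1>>COC(OC)C(C)(C)[C:8]#[N+:9][S-:2].O=[C:6]=[O:4]`

The two reactions drawn here belong to one class: read from left to right, each is a loss of carbon dioxide from a 1,3,4-oxathiazol-2-one to a nitrile sulfide.

The single change between the two structures is one group: the propanoyl member bears a propanoyl group at the position where the dimethoxymethyl member bears a dimethoxymethyl group. Each reactant contains a five-membered ring of C8, N9, S2, C6 and O4, with a carbonyl oxygen outside the ring on C6. A side chain stands on C8, and its first atom is a carbon that bears two methyl groups and the changed group. The changed group therefore lies two bonds from C8 and stands on no atom of the ring. In both members, two ring bonds break, C8-O4 and S2-C6, and no new bond forms between separate atoms. C6-O4 rises to a double bond, and C6 departs with O4 and its carbonyl oxygen as carbon dioxide. C8, N9 and S2 remain joined as a chain, drawn with a triple bond between C8 and N9, a positive charge on N9 and a negative charge on S2. This second product is the nitrile sulfide, and it retains the side chain with the propanoyl or dimethoxymethyl group as drawn in the reactant.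

No lower barrier is named where the two lie within 1.0 kcal/mol; every barrier below is an electronic energy at B3LYP-D3(BJ)/def2-SVP; the energies in both media rest on the geometries optimised in the gas phase; for either member a barrier is the height above the reactant at its lowest located minimum.

In the gas phase, the propanoyl member has a barrier of 31.9 kcal/mol and the dimethoxymethyl member one of 30.0 kcal/mol, a gap of 1.9 kcal/mol with the dimethoxymethyl member as the lower.

The propanoyl member's barrier stands at 30.4 kcal/mol and the dimethoxymethyl member's at 29.5 kcal/mol in a conductor-like polarizable continuum model of acetonitrile, a gap of 0.9 kcal/mol: too close to call.

Set against the gas phase, the conductor-like model of acetonitrile moves the propanoyl member's barrier by -1.5 kcal/mol and the dimethoxymethyl member's by -0.5 kcal/mol; taken as the dimethoxymethyl member's barrier less the propanoyl member's, the gap is -1.9 kcal/mol in the gas phase and -0.9 kcal/mol in the conductor-like model of acetonitrile, a move of 1.0 kcal/mol.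

Across 189 counted pairs of 157 reactions in this class, the median size of a barrier's move is 1.1 kcal/mol, that of a gap's move 0.5 kcal/mol; 1.3 kcal/mol or less is the move of eight gaps in ten; 73 of the pairs have a gap that is called in the gas phase: in the conductor-like model of acetonitrile the order is kept in 51 of these, turned round in none and too close to call in 22; this pair is among those counted.

Where a further pair of the class comes in, carry the gap over from the gas phase to the conductor-like model of acetonitrile unchanged and allow 1.3 kcal/mol, which covers eight cases of ten; a barrier by itself moves by 1.1 kcal/mol in the median, at least twice as far as a gap (0.5 kcal/mol); these numbers leave aside how near the continuum model comes to the truth.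

Here the gap moves by 1.0 kcal/mol, which is within the allowance of 1.3 kcal/mol; the pair's order, called in the gas phase, comes too close to call in the conductor-like model of acetonitrile.

How often such an estimate holds was counted on some computed cases of the class; for further cases it may hold less often.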